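`[CH3:8][OH:7].C[C:5](C)=[N:6]c1c(F)c(F)c(F)c(F)c1F>>[CH2:8]=[O:7].C[CH:5](C)[NH:6]c1c(F)c(F)c(F)c(F)c1F`

`[CH3:8][OH:7].C[C:5](C)=[N:6]c1ccncc1>>[CH2:8]=[O:7].C[CH:5](C)[NH:6]c1ccncc1`

One class holds both reactions shown: taken from left to right as drawn, either one is an uncatalysed transfer of two hydrogens from an alcohol to an imine.

The single change between the pentafluorophenyl member and the 4-pyridyl member is the aromatic ring on N6. The pentafluorophenyl ring has six carbons, one bonded to N6 and each of the other five bearing fluorine. The 4-pyridyl ring has five carbons and a ring nitrogen, which stands opposite the carbon bonded to N6. On the left-hand side of each reaction stand methanol and an imine. In methanol, C8 bears H8 and O7, and O7 bears H7. In the imine, C5 is double-bonded to N6. On the right-hand side stand formaldehyde and a secondary amine. For both reactions, the right-hand side has two bonds absent from the left-hand side: H8-C5 and H7-N6. Two bonds of the left-hand side are gone: H8-C8 and O7-H7. C8-O7 rises to a double bond, and C5-N6 drops to a single bond. The changed ring sits on N6 on both sides, in the imine on the left and in the amine on the right. N6 is itself an atom whose bonds change, and its ring carbon is next to that atom. The remaining ring atoms are further off. C8 and O7 stand in a separate molecule on each side, one that carries no such ring.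

Two reaction energies within 1.0 kcal/mol of each other are too close to call; otherwise the more negative one is named as the lower; the reaction energies compared are electronic ones, for the gas phase; the four numbers rest on the structures optimised at B3LYP-D3(BJ)/def2-SVP; either member's reaction energy is a difference between the separate, relaxed molecules of the two sides: right-hand side less left-hand side. The pentafluorophenyl member has a reaction energy of -1.5 kcal/mol at B3LYP/def2-SVP, the 4-pyridyl member one of -3.3 kcal/mol; the 4-pyridyl member's reaction energy is the lower of the two, by 1.8 kcal/mol. At B3LYP-D3(BJ)/def2-SVP, -2.3 kcal/mol is computed as the reaction energy of the pentafluorophenyl member, -4.1 kcal/mol as that of the 4-pyridyl member: the 4-pyridyl member is lower in reaction energy by 1.8 kcal/mol. On paper, the 4-pyridyl member's reaction forwards and the pentafluorophenyl member's backwards add up to an exchange, whose energy is the 4-pyridyl member's reaction energy less the pentafluorophenyl member's. As the level changes, the pentafluorophenyl member's reaction energy shifts by -0.8 kcal/mol, the 4-pyridyl member's by -0.8 kcal/mol: the difference stays at -1.8 kcal/mol, the same to the tenth. The count for this class covers 169 pairs built from 157 reactions: 0.2 kcal/mol is the median size of a difference's change, 0.5 kcal/mol that of a reaction energy's shift; in eight pairs out of ten the change is 0.6 kcal/mol or less; a lower member can be named at B3LYP/def2-SVP in 117 pairs: at B3LYP-D3(BJ)/def2-SVP the same member is lower in 109, the other in none, and the call is too close in 8; this pair was itself counted for the class. On a further pair from this class, the difference at B3LYP-D3(BJ)/def2-SVP can be put equal to the one at B3LYP/def2-SVP, a rule that is off by 0.6 kcal/mol or less eight times out of ten; the ranking is kept in 109 of 117 ranked pairs; one reaction energy alone shifts by 0.5 kcal/mol in the median, at least double the 0.2 kcal/mol of a difference; the counts compare one setting with the other and give no verdict on either level. In this pair the difference is the same to the tenth at both settings, within the rule's 0.6 kcal/mol; and the 4-pyridyl member keeps the lower reaction energy from B3LYP/def2-SVP to B3LYP-D3(BJ)/def2-SVP.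

How often such an estimate holds was counted on some computed cases of the class; for further cases it may hold less often.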